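What could the forecaster see? Only the structures, the changing bonds, the level and the medium were open to it; no energy and no length could be read. The reaction as drawn runs `c1cncc([C:3](=[O:6])/[CH:5]=[CH:4]\[O:9][SiH3:1])c1>>c1cncc(/[C:3]([O:6][SiH3:1])=[CH:5]/[CH:4]=[O:9])c1`. On the left the silyl group is bonded to O9, and O9 stands on C4 at one end of the chain C4, C5, C3. C3 carries the carbonyl oxygen O6 and the pyridyl ring. On the right the silyl group is bonded to O6. So O6-Si1 forms and O9-Si1 breaks. Along the chain, C3-C5 rises to a double bond, C5-C4 drops to a single bond, C4-O9 rises to a double bond and O6-C3 drops to a single bond.

As drawn, from left to right, this step is a 1,5-shift of a silyl group between the two oxygens of a silyl enol ether of a 1,3-dicarbonyl compound.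

What has to be settled from that drawing alone? Three things: the height of the barrier, the two distances to silicon, and where the saddle point lies between the two ends.

The forecaster reasoned that the drawn double bond holds both oxygens on the same side. It pictured a silicon bound to both oxygens at once. The forecaster argued that silicon expands its coordination readily and that both silicon-oxygen bonds are strong, so the shift should be among the easy ones. The forecaster judged that the pyridyl ring would stabilise both sides about equally. It thought the imbalance between a ketone end and an aldehyde end would tilt the saddle point only slightly toward the product side. It concluded that the two silicon-oxygen distances would be nearly equal and the forming O6-Si1 a little shorter than the breaking O9-Si1. It concluded that the transition state would be central.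

What has to be known next is the height of the climb, and its terms come before any figure. Barriers are counted from the reactant at its lowest located minimum; unless something else is named they are given in electronic energy, in the gas phase, at ωB97M-V/def2-TZVP//B3LYP-D3(BJ)/def2-SVP.

Does a surrounding medium alter that height? Going from the gas phase to the SMD (solvation model based on density) continuum model of toluene at B3LYP-D3(BJ)/def2-SVP, in electronic energy, moves the barrier, counted from the reactant at its lowest located minimum, by 0.6 kcal/mol, which counts as about the same. Next, going from the gas phase to the SMD (solvation model based on density) continuum model of acetonitrile at B3LYP-D3(BJ)/def2-SVP, in electronic energy, lowers the barrier, counted from the reactant at its lowest located minimum, by 1.5 kcal/mol.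

And does the height hang on the functional? Keeping the structures of the saddle point and of the minima on both sides as B3LYP-D3(BJ)/def2-SVP gave them, the barrier in electronic energy above the reactant at its lowest located minimum in the gas phase is 5.7 kcal/mol at B3LYP-D3(BJ)/def2-SVP, 5.2 kcal/mol at B3LYP/6-31G(d), 6.6 kcal/mol at M06-2X/def2-TZVP, 6.5 kcal/mol at ωB97X-D/def2-TZVP and 5.9 kcal/mol at ωB97M-V/def2-TZVP. The blind forecast of 16.0 kcal/mol for the barrier in electronic energy above the reactant at its lowest located minimum at ωB97M-V/def2-TZVP//B3LYP-D3(BJ)/def2-SVP in the gas phase was 10.1 kcal/mol too high.

What separates the two ends of the step? Between them stands a reaction energy in electronic energy between the separate, relaxed molecules of the two sides at ωB97M-V/def2-TZVP//B3LYP-D3(BJ)/def2-SVP in the gas phase that comes to 1.3 kcal/mol.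

Now the silicon itself, and how far it stands from each oxygen. The product carries O6-Si1 measuring 1.73 Å at the product end of the path. The optimised saddle point has O6-Si1 measuring 1.91 Å at the transition state. The forecast of 1.88 Å for O6-Si1 was 0.03 Å too short, which counts as a hit.

The other oxygen needs the same two readings. The reactant carries O9-Si1 measuring 1.72 Å at the reactant end of the path. The saddle point has O9-Si1 measuring 1.90 Å at the transition state. The forecast of 1.91 Å for O9-Si1 was 0.01 Å too long, which counts as a hit. Set side by side, O6-Si1 at the transition state, 1.91 Å, and O9-Si1, 1.90 Å, are about the same.

Lengths are one measure; the sharing of electrons needs another. The charges are IAO charges and the bond orders are of Wiberg's kind, in the IAO basis, at B3LYP-D3(BJ)/def2-SVP.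

What holds the silicon at the saddle point? The computed structure has an O6-Si1 bond order of 0.47 at the transition state and an O9-Si1 bond order of 0.48. The chain between the oxygens carries a C3-C5 bond order of 1.32 and a C5-C4 bond order of 1.40. The two carbon-oxygen bonds stand at a C4-O9 bond order of 1.42 and an O6-C3 bond order of 1.38.

Has charge moved on the way there? The reactant has Si1 with a charge of 0.87 e at the reactant end of the path, and the saddle point has Si1 with a charge of 0.85 e at the transition state. The oxygen that gives up the silyl group shows O9 with a charge of -0.51 e at the reactant end of the path, and then O9 with a charge of -0.45 e at the transition state. The receiving oxygen shows O6 with a charge of -0.45 e at the reactant end of the path, and then O6 with a charge of -0.47 e at the transition state.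

The last question is where the saddle point lies between the two ends. O6-Si1 stands at 61% of its change in bond order, and O9-Si1 stands at 39% of its change in bond order. On average the two forming and breaking bonds stand at 50% of their change in bond order. The same structure carries a synchronicity of 0.79 at the transition state. Along the path the bonds change in one stage. The blind forecast that the transition state would be central holds: the saddle point is central.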